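`CC[C:1]1=[CH:2][C@H:8]2[N:11]=[N:5][C@:3]1(C)[N:6]=[N:7]2>>CC[c:1]1[c:3](C)[n:5][n:11][cH:8][cH:2]1.[N:7]#[N:6]`

`CC(C)(C)[C:1]1=[CH:2][C@H:8]2[N:11]=[N:5][C@:3]1(C)[N:6]=[N:7]2>>CC(C)(C)[c:1]1[c:3](C)[n:5][n:11][cH:8][cH:2]1.[N:7]#[N:6]`

Taken from left to right as drawn, each of the two reactions is a retro-Diels-Alder loss of dinitrogen from the bicyclic adduct of an azine and an alkyne.

One group is changed: C1 carries an ethyl group in the ethyl member and a tert-butyl group in the tert-butyl member. The left-hand side of each reaction is a single bicyclic molecule, with bridgeheads C3 and C8 joined by three two-atom bridges: C1 and C2, N5 and N11, N6 and N7. The right-hand side of each is two molecules: a six-membered ring of four carbons and two adjacent nitrogens, and dinitrogen. The same bonds change in both members. C3-N6 and N7-C8 break, and N6-N7 rises to a triple bond in the dinitrogen. No new pair of atoms is joined. The other two bridges and the bridgeheads make up the ring, where C3-N5, C3-C1, C8-N11 and C8-C2, single on the left-hand side, gain double-bond character, and N11-N5 and C1-C2, double on the left-hand side, are drawn as ring bonds of that same kind. The changed group sits on C1 on both sides. C1 is itself an end of C3-C1 and C1-C2. On the left-hand side it is next to C3, one end of a bond that breaks, and C2 stands between it and C8. On the right-hand side it is a ring atom between C3 and C2.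

Reactants and products keep their gas-phase structures, and the solvent model is applied to these in a single-point calculation; lower means further towards the negative; at 1.0 kcal/mol or less apart, two reaction energies are too close to call; what is compared throughout is the electronic reaction energy at B3LYP-D3(BJ)/def2-SVP; right-hand side less left-hand side, taken between the separate, relaxed molecules of the two sides: that is either member's reaction energy.

The ethyl member has a reaction energy of -59.1 kcal/mol in the gas phase, the tert-butyl member one of -57.8 kcal/mol: the ethyl member is lower in reaction energy by 1.3 kcal/mol.

The ethyl member's reaction energy in a conductor-like polarizable continuum model of acetonitrile amounts to -61.0 kcal/mol, the tert-butyl member's to -59.6 kcal/mol: the ethyl member is lower in reaction energy by 1.4 kcal/mol.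

The difference, the tert-butyl member's reaction energy less the ethyl member's, is itself a reaction energy: that of a formal exchange, the tert-butyl member's reaction run forwards and the ethyl member's run backwards.

Putting the conductor-like model of acetonitrile in place of the gas phase shifts the ethyl member's reaction energy by -1.9 kcal/mol and the tert-butyl member's by -1.8 kcal/mol: the difference goes from +1.3 kcal/mol to +1.4 kcal/mol, a change of 0.1 kcal/mol.

The count for this class covers 53 pairs built from 42 reactions: this change of medium shifts a reaction energy by 1.8 kcal/mol and the difference within a pair by 0.3 kcal/mol, median sizes; in eight pairs out of ten the difference changes by at most 0.5 kcal/mol; a lower member is named in the gas phase in 30 pairs; in the conductor-like model of acetonitrile that member stays lower in 28, gives way in none, and the call is too close in 2; the pairs counted for the class include this pair.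

Looking ahead to the next pair of this class, the difference in the gas phase serves as the estimate in the conductor-like model of acetonitrile, to within 0.5 kcal/mol eight times out of ten; of the 30 ranked pairs the ranking survives in 28; for a single reaction energy the median shift is 1.8 kcal/mol: at least twice a difference's 0.3 kcal/mol; the 0.5 kcal/mol reflects how the differences scatter, not how accurate the continuum model is.

Carried over unchanged, this pair's difference would be off by 0.1 kcal/mol, within the 0.5 kcal/mol allowed; and the ethyl member keeps the lower reaction energy from the gas phase to the conductor-like model of acetonitrile.

How often such an estimate holds was counted on some computed cases of the class; for further cases it may hold less often.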